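`[CH:2]#[N+:7][NH-:3].C1C[CH:8]=[C:9](C2OCCO2)C1`

The ring in which the bonds change holds five atoms, C2, N7, N3, C9 and C8, and it can be read off the reaction as drawn: `[CH:2]#[N+:7][NH-:3].C1C[CH:8]=[C:9](C2OCCO2)C1>>C1C[C@H:8]2[CH:2]=[N:7][NH:3][C@@:9]2(C2OCCO2)C1`. As drawn, from left to right, this step is a 1,3-dipolar cycloaddition of a nitrile imine to an alkene. In the first reactant, C2 carries one hydrogen and is triply bonded to N7. N7 bears the formal positive charge, and N3, which carries one hydrogen, bears the formal negative charge. The second reactant is a cyclopentene with a dioxolane substituent. That substituent stands on C9, which is doubly bonded to C8, and C8 carries one hydrogen.

C2 meets C8 and N3 meets C9, so a ring closes: C2-C8 and N3-C9 are the two bonds that form. C8-C9 drops to a single bond. C2-N7 is drawn triple on the left and double on the right, and N7-N3 is drawn single on both sides. The product as drawn carries no formal charges. C8 and C9 are shared by the new ring and the carbocycle, and both are stereocentres as drawn. C9 bears the dioxolane substituent and N3, with no hydrogen on it.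

Three things are open: the place of the transition state on the path, its height, and the progress of the forming bonds there. Unless something else is named, an energy here is an electronic energy at B3LYP-D3(BJ)/def2-SVP in the gas phase and a barrier is counted from the complex of the two partners. Bond orders are Wiberg bond orders in the IAO basis and charges are IAO charges.

Along the path from the reactant end, the atoms to look at are C2 and C8 on one side of the ring and N3 and C9 on the other. 24% into the stretch of the path in which the bonds change, the electronic energy at B3LYP-D3(BJ)/def2-SVP in the gas phase stands at 11.0 kcal/mol above the complex of the two partners; C2-C8 is 2.39 Å long (bond order 0.19), N3-C9 is 2.49 Å long (0.15). Where does the transition state lie? The transition state lies at 30% of the stretch of the path in which the bonds change. How high does it stand? The climb to it is a barrier that comes to 11.4 kcal/mol in electronic energy above the complex of the two partners at B3LYP-D3(BJ)/def2-SVP in the gas phase. Beside that value stands a barrier that comes to 12.6 kcal/mol in electronic energy above the complex of the two partners at ωB97M-V/def2-TZVP//B3LYP-D3(BJ)/def2-SVP in the gas phase. How far have the forming bonds come at the transition state? Early or late is judged here by the bond orders: on average the two forming bonds have come 23% of their way at the transition state (early under 40%, late over 60%), which makes it early; the place on the way, in per cent of the stretch, is a second measure. Along the path the bonds change in one stage.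

On the product side of the transition state, C2-C8 and N3-C9 are again the bonds to look at. 73% into the stretch of the path in which the bonds change, the electronic energy at B3LYP-D3(BJ)/def2-SVP in the gas phase stands at 18.5 kcal/mol below the complex of the two partners; C2-C8 is 1.72 Å long (bond order 0.87), N3-C9 is 2.03 Å long (0.67). At 73% of that stretch the path is not yet at its end: the energy there lies 39.0 kcal/mol above the minimum at the product end of the path. For the whole step the calculation gives a -57.5 kcal/mol reaction energy in electronic energy between the minima at the two ends of the path at B3LYP-D3(BJ)/def2-SVP in the gas phase.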